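Ethyl member: `[CH2:3]=[N+:1]=[N-:5].CC/[CH:4]=[CH:2]/[N+](=O)[O-]>>CC[C@H:4]1[CH2:3][N:1]=[N:5][C@@H:2]1[N+](=O)[O-]`

Cyclopropyl member: `[CH2:3]=[N+:1]=[N-:5].O=[N+]([O-])/[CH:2]=[CH:4]/C1CC1>>O=[N+]([O-])[C@@H:2]1[N:5]=[N:1][CH2:3][C@H:4]1C1CC1`

Each of the two reactions drawn here, read from left to right, is a 1,3-dipolar cycloaddition of a diazo compound to an alkene.

Same in both: the dipole is diazomethane, a three-atom chain with C3 as its methylene end, N1 in the middle and N5 at the terminus. Same again on the other partner: a nitro group sits on C2 of the C4-C2 double bond, and the alkene is drawn trans. Two bonds form in both members, C3-C4 and N5-C2. Nothing breaks outright: C3-N1 drops to a single bond and C4-C2 drops to a single bond. The one thing changed is the group on C4. The ethyl member has a two-carbon chain there; the cyclopropyl member has a three-membered carbon ring, joined through one ring carbon. Either way, the group stands directly on a reacting atom, one end of the new C3-C4 bond, and C2 with its nitro group is the neighbouring atom. Each product is a five-membered ring running C3, N1, N5, C2, C4, with a double bond between N1 and N5. Both substituents stay on their carbons, and C2 and C4 are drawn as stereocentres with defined configuration.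

The barriers are told in electronic energy, in the gas phase; each structure is the one optimised at B3LYP-D3(BJ)/def2-SVP, whatever the level of its energy; a gap is called only where it is larger than 1.0 kcal/mol; for either member a barrier is the height above the separated molecules.

At B3LYP-D3(BJ)/def2-SVP one finds a barrier of 7.1 kcal/mol for the ethyl member and of 8.0 kcal/mol for the cyclopropyl member: the two lie 0.9 kcal/mol apart, too close to call.

At B3LYP-D3(BJ)/def2-TZVP the calculation gives 8.9 kcal/mol for the ethyl member and 10.4 kcal/mol for the cyclopropyl member; between the two lies a gap of 1.5 kcal/mol, the ethyl member being the lower.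

Between B3LYP-D3(BJ)/def2-SVP and B3LYP-D3(BJ)/def2-TZVP the two barriers move by +1.8 kcal/mol (the ethyl member) and +2.4 kcal/mol (the cyclopropyl member); the gap between the two, counted as the cyclopropyl member's barrier less the ethyl member's, changes from +0.9 kcal/mol to +1.5 kcal/mol, by 0.6 kcal/mol.

Across 122 counted pairs of 139 reactions in this class, 2.4 kcal/mol is the median size of a barrier's move and 0.3 kcal/mol that of a gap's; eight of ten gaps move by 0.6 kcal/mol or less; the order that is called at B3LYP-D3(BJ)/def2-SVP, in 102 pairs, stands at B3LYP-D3(BJ)/def2-TZVP in 99, is turned round in none and is too close to call in 3; the count holds this pair too.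

When a further pair of the class is taken up, what the gap is at B3LYP-D3(BJ)/def2-SVP serves as the estimate at B3LYP-D3(BJ)/def2-TZVP, and 0.6 kcal/mol is what eight of ten keep within; the barriers themselves move at least twice as far: 2.4 kcal/mol in the median against 0.3 kcal/mol; what is counted is how the change of level carries through a pair, not the error of either level.

For this pair the gap's move is 0.6 kcal/mol: within the 0.6 kcal/mol of eight in ten; at B3LYP-D3(BJ)/def2-SVP the two are too close to call; at B3LYP-D3(BJ)/def2-TZVP the ethyl member has the lower barrier.

How often such an estimate holds was counted on some computed cases of the class; for further cases it may hold less often.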